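`C[C:5](=O)[O:7]/[CH:3]=[N:2]/c1cccc(C(F)(F)F)c1>>C[C:5](=O)[N:2](c1cccc(C(F)(F)F)c1)[CH:3]=[O:7]`

`CC(C)/[N:2]=[CH:3]/[O:7][C:5](C)=O>>CC(C)[N:2]([C:5](C)=O)[CH:3]=[O:7]`

The two reactions shown share their class: either one, taken from left to right as drawn, is a Mumm rearrangement.

In the 3-(trifluoromethyl)phenyl member and the isopropyl member alike, the four atoms N2, C3, O7 and C5 carry every drawn bond change, and that change is the same in both. On the left-hand side stands one molecule: C5, the carbonyl carbon of an acetyl group, is bonded to O7; O7 is bonded to C3; and C3 bears one hydrogen and is joined by a double bond to N2. On the right-hand side stands one molecule again, an isomer of the left-hand one: C5 is bonded to N2, and C3 and O7 make up a formyl group on that same nitrogen, which now carries two carbonyl groups and the changed group. The right-hand side has the N2-C5 bond, which the left-hand side lacks, and the O7-C5 bond is lost. C3-O7 rises to a double bond and C3-N2 drops to a single bond. The changed group is the one on N2, which gives each member its name. On both sides it stands directly on N2, an atom whose bonds change. In the 3-(trifluoromethyl)phenyl member a ring carbon is bonded to N2, and the trifluoromethyl group sits further off, at the meta position of the benzene ring. In the isopropyl member the carbon bonded to N2 bears two methyl groups.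

A difference of 1.0 kcal/mol or less is too close to call; above that, the lower reaction energy is the more negative or less positive one; neither kind of energy has structures of its own: structures and harmonic frequencies are those of B3LYP-D3(BJ)/def2-SVP; for both members the reaction energy is taken between the reactant and the product, each at its lowest located minimum, right-hand side less left-hand side; what is compared throughout is the reaction energy at B3LYP-D3(BJ)/def2-SVP in the gas phase; free energy is meant at 298.15 K, with each molecule as an ideal gas at 1 atm.

Taken in electronic energy, the reaction energy is -12.8 kcal/mol in the 3-(trifluoromethyl)phenyl member's case and -16.6 kcal/mol in the isopropyl member's, so that the isopropyl member lies 3.8 kcal/mol lower.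

In free energy, -12.7 kcal/mol is computed as the reaction energy of the 3-(trifluoromethyl)phenyl member, -14.5 kcal/mol as that of the isopropyl member: a difference of 1.8 kcal/mol, and the isopropyl member lies lower.

On paper, the isopropyl member's reaction forwards and the 3-(trifluoromethyl)phenyl member's backwards add up to an exchange, whose energy is the isopropyl member's reaction energy less the 3-(trifluoromethyl)phenyl member's.

On going from electronic energy to free energy the reaction energy of the 3-(trifluoromethyl)phenyl member shifts by +0.1 kcal/mol, the one of the isopropyl member by +2.1 kcal/mol; the difference reads -3.8 kcal/mol in electronic energy and -1.8 kcal/mol in free energy and so changes by 2.0 kcal/mol.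

In this class, where 136 pairs of 109 reactions are counted, a pair's difference changes by a median of 0.6 kcal/mol, against 1.6 kcal/mol for a reaction energy alone, both as sizes; in eight pairs out of ten the change is 1.0 kcal/mol or less; 96 pairs can be ranked in electronic energy, and in free energy the ranking is unchanged in 91, reversed in none and lost, as too close, in 5; this pair was itself counted.

On a further pair from this class, the difference in electronic energy is kept as the estimate in free energy, with 1.0 kcal/mol either way covering eight cases out of ten; the lower member stays the lower in 91 of 96 pairs that can be ranked; the 0.6 kcal/mol of a difference compares with 1.6 kcal/mol for a reaction energy on its own: at least double; the accuracy of the harmonic treatment is not what these counts test.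

Held against that rule, this pair's difference changes by 2.0 kcal/mol, outside the rule's 1.0 kcal/mol; the isopropyl member stays the lower member, in electronic energy and in free energy.

How often such an estimate holds was counted on some computed cases of the class; for further cases it may hold less often.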